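`[CH2:6]=[S+:7][O-:4].O=[N+]([O-])c1ccc([C:9]#[CH:5])cc1>>O=[N+]([O-])c1ccc([C:9]2=[CH:5][CH2:6][S:7][O:4]2)cc1`

`[CH2:6]=[S+:7][O-:4].FC(F)(F)[C:9]#[CH:5]>>FC(F)(F)[C:9]1=[CH:5][CH2:6][S:7][O:4]1`

The two reactions shown share their class: either one, taken from left to right as drawn, is a 1,3-dipolar cycloaddition of a sulfine (a thiocarbonyl oxide) to an alkyne.

The single change between the two reactions is the group on C9: the 4-nitrophenyl member carries a 4-nitrophenyl ring there, joined through one ring carbon, and the trifluoromethyl member carries a trifluoromethyl group, joined through its carbon. On the left-hand side of each reaction stand two molecules. One is the sulfine, the same in both members: its methylene carbon C6 is double-bonded to S7, and S7, with a formal positive charge, bears O4, with a formal negative charge. The other is a terminal alkyne whose triple bond joins C5, which bears a hydrogen, to C9. On the right-hand side stands one molecule with a five-membered ring, running C9, C5, C6, S7, O4 and back to C9. This side has two bonds that the left-hand side lacks: C6-C5 and O4-C9. No bond is gone outright. C6-S7 drops to a single bond, C5-C9 is a double bond on the right-hand side, and the formal charges on S7 and O4 are gone. The changed group sits directly on C9, an atom whose bonds change: on the left-hand side this is an alkyne carbon, on the right-hand side the ring carbon bonded to O4.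

A reaction energy is, for both members, the difference between the separate, relaxed molecules of the two sides, left-hand side subtracted from right-hand side; two reaction energies within 1.0 kcal/mol of each other are too close to call; otherwise the more negative one is named as the lower; structures are not part of the comparison: reactants and products are those of B3LYP-D3(BJ)/def2-SVP, and so are the harmonic frequencies; only the kind of energy changes; level and medium stay B3LYP-D3(BJ)/def2-SVP and the gas phase; in the free energies the temperature is 298.15 K and each molecule is an ideal gas at 1 atm; two molecules end as one in both reactions: translation and rotation are given up for vibration, a loss of entropy that the free energy counts and the electronic energy does not.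

In electronic energy the 4-nitrophenyl member shows a reaction energy of -66.7 kcal/mol, the trifluoromethyl member one of -69.7 kcal/mol: the trifluoromethyl member is lower in reaction energy by 3.0 kcal/mol.

For the reaction energy in free energy the calculation returns -50.5 kcal/mol for the 4-nitrophenyl member and -53.1 kcal/mol for the trifluoromethyl member: the trifluoromethyl member is lower in reaction energy by 2.6 kcal/mol.

On paper, the trifluoromethyl member's reaction forwards and the 4-nitrophenyl member's backwards add up to an exchange, whose energy is the trifluoromethyl member's reaction energy less the 4-nitrophenyl member's.

The step from electronic energy to free energy changes the reaction energy of the 4-nitrophenyl member by +16.2 kcal/mol and that of the trifluoromethyl member by +16.6 kcal/mol; the difference was -3.0 kcal/mol and becomes -2.6 kcal/mol: a change of 0.4 kcal/mol.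

Within the class (566 counted pairs from 461 reactions), one reaction energy shifts by 17.2 kcal/mol and a pair's difference by 0.6 kcal/mol (median sizes); in eight pairs out of ten the difference changes by 1.0 kcal/mol at most; of 435 pairs with a lower member in electronic energy, that member is still the lower in free energy in 403, the other one in none, and the call is too close in 32; that count includes this pair.

In the case of one more pair from this class, carry the difference in electronic energy over unchanged; eight times out of ten the difference in free energy lies within 1.0 kcal/mol of that; the lower member stays the lower in 403 of 435 pairs that can be ranked; for a single reaction energy the median shift is 17.2 kcal/mol, two times the difference's 0.6 kcal/mol or more; the accuracy of the harmonic treatment is not what these counts test.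

In this pair the difference changes by 0.4 kcal/mol, within the rule's 1.0 kcal/mol; in electronic energy as in free energy, the lower reaction energy belongs to the trifluoromethyl member.

How often such an estimate holds was counted on some computed cases of the class; for further cases it may hold less often.

A basis as small as def2-SVP describes oxidised sulfur poorly. B3LYP-D3(BJ)/def2-SVP puts the electronic reaction energies too low: on the same geometries ωB97M-V/def2-TZVP gives -53.3 kcal/mol for the 4-nitrophenyl member and -56.5 kcal/mol for the trifluoromethyl member.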